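What has to be made and broken, bond by bond, to get from the left side to the right side of `C/[N:9]=[N+:3](\C)[N-:5]c1ccccc1Cl.Cl[C:2]#[CH:8]>>C[N:9]1[N:3](C)[N:5](c2ccccc2Cl)[CH:8]=[C:2]1Cl`?

As drawn, from left to right, this step is a 1,3-dipolar cycloaddition of an azimine to an alkyne.

Take the bonds by their labels. Two have to be made: N9-C2 and N5-C8. None has to be broken outright, as every pair of atoms joined on the left stays joined on the right. N9-N3 is a double bond on the left and drops to a single bond. C2-C8 is drawn as a triple bond on the left and as a double bond on the right.

Now look at what sits at these atoms. The azimine is an open chain of three nitrogens, N9, N3 and N5. N9, at one end, carries a methyl group. N3, in the middle, carries a second methyl group and a formal positive charge. N5, at the other end, carries a formal negative charge and a benzene ring, and that ring has a chlorine on the carbon next to the one joined to N5. In the alkyne, C2 carries a chlorine and C8 a hydrogen.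

The ends pair up in one particular way. N9, with its methyl group, bonds to C2, the carbon with the chlorine. N5, with its chlorinated benzene ring, bonds to C8, the carbon with the hydrogen. At the saddle point the reacting atoms N9, N3, N5, C8 and C2 form a ring of five atoms.

New in the product is a ring of five atoms: three nitrogens in a row, closed by two carbons joined through a double bond. N9, N3 and N5 each bear three single bonds, and the two formal charges are gone.

Both barriers count from the separated molecules, at B3LYP-D3(BJ)/def2-SVP, with geometries and harmonic frequencies of that level, as ideal gases at 298.15 K and 1 atm each; in this class two molecules meet at the saddle point.

Added here are the changes in zero-point energy and thermal enthalpy and the entropy term, which is minus the temperature times the change in entropy.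

A correction of +12.3 kcal/mol leads from 17.9 kcal/mol in electronic energy to 30.2 kcal/mol in free energy.

Two molecules become one unit at the saddle point, so free motion turns into vibration: the entropy term alone comes to +12.4 kcal/mol.

Over 338 counted reactions of the class: a median of +13.7 kcal/mol, +12.1 kcal/mol to +14.7 kcal/mol for four in five; here it lies inside that range.

What to try on a further reaction of the class: add 13.7 kcal/mol, allow a margin of 1.6 kcal/mol; at least four cases in five stayed inside that.

17.9 kcal/mol plus 13.7 kcal/mol makes 31.6 kcal/mol; computed: 30.2 kcal/mol; the gap, 1.4 kcal/mol, lies inside the margin.

How often such an estimate holds was counted on some computed cases of the class; for further cases it may hold less often.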